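What exactly is "the barrier" of this step, when one saddle point can be quoted as several numbers?

Let us begin with the drawing and read off the groups: `CC(=O)[C:1]1=[CH:3][C:9](=O)[C@@H:8]1[Si](C)(C)C>>CC(=O)/[C:1]([CH:3]=[C:9]=O)=[CH:8]/[Si](C)(C)C`. C1 carries the acetyl group. C8 carries the trimethylsilyl group and one hydrogen, and it is bonded to C1 and to C9. C9 is the ring carbonyl carbon, and C3 bears one hydrogen and stands between C1 and C9. The ring of the reactant has four atoms.

The step drawn here, read from left to right, is an electrocyclic ring opening of a cyclobutenone to a vinylketene.

Comparing the two sides, C9-C8 breaks, C9-C3 rises to a double bond, C1-C8 rises to a double bond and C3-C1 drops to a single bond.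

What would one predict from the structures alone? The forecaster expected outward rotation of the silyl group to ease the cleavage of C9-C8, but mistook the direction: the drawn product has the silyl group cis to the ketene arm, so the rotation is inward. It expected a barrier somewhat below that of the unsubstituted parent. For the overall energy, the forecaster reasoned that losing the four-membered ring should pay for turning a ketone into a ketene. It expected the conjugated silylated product to gain some extra stabilisation. The forecaster concluded that the step should be close to thermoneutral and slightly uphill.

Now we can ask how high the step is, and we fix first what the numbers count.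

Barriers are counted from the reactant at its lowest located minimum; unless something else is named they are given in electronic energy, in the gas phase, at ωB97M-V/def2-TZVP//B3LYP-D3(BJ)/def2-SVP.

Start from the bare electronic energy: this saddle point has a barrier in electronic energy above the reactant at its lowest located minimum at ωB97M-V/def2-TZVP//B3LYP-D3(BJ)/def2-SVP in the gas phase that comes to 25.3 kcal/mol.

The blind forecast of 26.0 kcal/mol for the barrier in electronic energy above the reactant at its lowest located minimum at ωB97M-V/def2-TZVP//B3LYP-D3(BJ)/def2-SVP in the gas phase lies 0.7 kcal/mol over the calculated value and counts as a hit.

That is the first answer to your question, and each further kind of energy offers another. Zero-point energy is the vibrational energy that a molecule keeps even at absolute zero, which the bare electronic energy leaves out. With that term in place, the step has a barrier in electronic energy with zero-point energy above the reactant at its lowest located minimum at ωB97M-V/def2-TZVP//B3LYP-D3(BJ)/def2-SVP in the gas phase that comes to 23.9 kcal/mol.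

Enthalpy is the next stop, with a barrier in enthalpy above the reactant at its lowest located minimum at ωB97M-V/def2-TZVP//B3LYP-D3(BJ)/def2-SVP in the gas phase that comes to 23.8 kcal/mol.

Free energy comes next, and the harmonic treatment yields a barrier in free energy (harmonic, 1 atm) above the reactant at its lowest located minimum at ωB97M-V/def2-TZVP//B3LYP-D3(BJ)/def2-SVP in the gas phase that comes to 24.0 kcal/mol.

Treating the low modes after Grimme yields a barrier in free energy (low modes after Grimme, 1 atm) above the reactant at its lowest located minimum at ωB97M-V/def2-TZVP//B3LYP-D3(BJ)/def2-SVP in the gas phase that comes to 24.0 kcal/mol.

The standard state is the remaining choice, and the harmonic form carries a barrier in free energy (harmonic, 1 M) above the reactant at its lowest located minimum at ωB97M-V/def2-TZVP//B3LYP-D3(BJ)/def2-SVP in the gas phase that comes to 24.0 kcal/mol.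

Its low-mode partner carries a barrier in free energy (low modes after Grimme, 1 M) above the reactant at its lowest located minimum at ωB97M-V/def2-TZVP//B3LYP-D3(BJ)/def2-SVP in the gas phase that comes to 24.0 kcal/mol.

That leaves the question of where the step leads.

The path has a reaction energy in electronic energy between the minima at the two ends of the path at ωB97M-V/def2-TZVP//B3LYP-D3(BJ)/def2-SVP in the gas phase that comes to 1.0 kcal/mol.

The path also has a reaction energy in electronic energy between the minima at the two ends of the path at B3LYP-D3(BJ)/def2-SVP in the gas phase that comes to -0.6 kcal/mol.

The two sides have a reaction energy in electronic energy between the separate, relaxed molecules of the two sides at ωB97M-V/def2-TZVP//B3LYP-D3(BJ)/def2-SVP in the gas phase that comes to -1.0 kcal/mol.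

The blind forecast of 2.0 kcal/mol for the reaction energy in electronic energy between the separate, relaxed molecules of the two sides at ωB97M-V/def2-TZVP//B3LYP-D3(BJ)/def2-SVP in the gas phase lies 3.0 kcal/mol over the calculated value.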